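`CC(=O)O/[CH:4]=[CH:6]/[CH:3]=[CH2:8].COC(=O)C[CH:2]=[O:9]`

Notes to self on this cycloaddition. Start with the groups. C4 is the diene end that carries the acetoxy group, and it is double-bonded to C6. C3 sits next to C6 and is double-bonded to C8, a bare methylene end. On the other partner, C2 is the aldehyde carbon: it holds O9 and a methylene that leads on to the methyl ester.

As drawn: `CC(=O)O/[CH:4]=[CH:6]/[CH:3]=[CH2:8].COC(=O)C[CH:2]=[O:9]>>COC(=O)C[C@@H:2]1[C@H:4](OC(C)=O)[CH:6]=[CH:3][CH2:8][O:9]1`

The step drawn here, read from left to right, is a hetero-Diels-Alder reaction of a diene with a heterodienophile.

C4-C2 forms and C8-O9 forms. C6-C3 rises to a double bond. C4-C6 drops to a single bond, and so do C3-C8 and C2-O9. The product holds a six-membered ring with O9 in it. The transition state is endo, with its reacting atoms in a ring of six.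

How high should the climb be? The forecaster reasoned from aldehyde cycloadditions without a catalyst. It reasoned that the acetoxy donor should lower that climb somewhat. It thought the pairing of C4 with C2 was the less favoured one and should raise the climb again. For the whole step the forecaster expected a release of energy. It expected two strong new bonds and a stable six-membered ring to outweigh the two pi bonds given up. It reasoned that the strong carbonyl pi bond would keep the gain below the all-carbon case.

Now the height of the saddle point. Unless something else is named, an energy here is an electronic energy at ωB97M-V/def2-TZVP on geometries from B3LYP-D3(BJ)/def2-SVP in the gas phase and a barrier is counted from the separated molecules. The calculation puts this step at a barrier of 21.5 kcal/mol at ωB97M-V/def2-TZVP//B3LYP-D3(BJ)/def2-SVP in the gas phase, in electronic energy, above the separated molecules. The blind forecast of 26.0 kcal/mol for the barrier in electronic energy above the separated molecules at ωB97M-V/def2-TZVP//B3LYP-D3(BJ)/def2-SVP in the gas phase came out 4.5 kcal/mol too high.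

Where the count begins is a choice of its own. The second starting point gives a barrier of 27.3 kcal/mol at ωB97M-V/def2-TZVP//B3LYP-D3(BJ)/def2-SVP in the gas phase, in electronic energy, above the complex of the two partners. On the geometry's level, counted from the complex of the two partners the barrier in electronic energy at B3LYP-D3(BJ)/def2-SVP in the gas phase is 9.3 kcal/mol higher than counted from the separated molecules. One caution: in a basis of this size each partner borrows the other's basis functions once the two are close, which lowers the complex and the transition state by a few kcal/mol against the separated molecules (basis-set superposition).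

Next question: what happens when only the method changes? Here keeping the structures of the saddle point and of the minima on both sides as B3LYP-D3(BJ)/def2-SVP gave them, the barrier in electronic energy above the separated molecules in the gas phase is 14.5 kcal/mol at B3LYP-D3(BJ)/def2-SVP, 16.3 kcal/mol at M06-2X/6-31G(d), 13.2 kcal/mol at PBE0-D3(BJ)/def2-SVP, 18.3 kcal/mol at ωB97X-D/def2-SVP and 21.5 kcal/mol at ωB97M-V/def2-TZVP. Against the geometry's level, from B3LYP-D3(BJ)/def2-SVP to M06-2X/6-31G(d)//B3LYP-D3(BJ)/def2-SVP the barrier, counted from the separated molecules, rises by 1.8 kcal/mol; both barriers are in electronic energy in the gas phase. Separately, from B3LYP-D3(BJ)/def2-SVP to PBE0-D3(BJ)/def2-SVP//B3LYP-D3(BJ)/def2-SVP the barrier, counted from the separated molecules, falls by 1.3 kcal/mol; both barriers are in electronic energy in the gas phase. And from B3LYP-D3(BJ)/def2-SVP to ωB97X-D/def2-SVP//B3LYP-D3(BJ)/def2-SVP the barrier, counted from the separated molecules, rises by 3.8 kcal/mol; both barriers are in electronic energy in the gas phase.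

Where does the step lead? The geometry's level gives a reaction energy of -18.7 kcal/mol at B3LYP-D3(BJ)/def2-SVP in the gas phase, in electronic energy, between the minima at the two ends of the path. The reference method gives a reaction energy of -22.5 kcal/mol at ωB97M-V/def2-TZVP//B3LYP-D3(BJ)/def2-SVP in the gas phase, in electronic energy, between the minima at the two ends of the path. The two sides also show a reaction energy of -30.2 kcal/mol at ωB97M-V/def2-TZVP//B3LYP-D3(BJ)/def2-SVP in the gas phase, in electronic energy, between the separate, relaxed molecules of the two sides. The blind forecast of -14.0 kcal/mol for the reaction energy in electronic energy between the separate, relaxed molecules of the two sides at ωB97M-V/def2-TZVP//B3LYP-D3(BJ)/def2-SVP in the gas phase came out 16.2 kcal/mol too high.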